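`CC(C)/[CH:8]=[S+:1]/[O-:5].CC(C)O[CH:6]=[CH2:2]`

Two bonds have to be made, C8-C2 and O5-C6, in the reaction `CC(C)/[CH:8]=[S+:1]/[O-:5].CC(C)O[CH:6]=[CH2:2]>>CC(C)O[C@H:6]1[O:5][S:1][C@H:8](C(C)C)[CH2:2]1`. As drawn, from left to right, this step is a 1,3-dipolar cycloaddition of a sulfine (a thiocarbonyl oxide) to an alkene.

One reactant is `CC(C)/[CH:8]=[S+:1]/[O-:5]`: C8 carries an isopropyl group and a hydrogen and is joined by a double bond to S1, S1 bears the formal positive charge, and O5, bonded to S1, bears the formal negative charge. Its partner is `CC(C)O[CH:6]=[CH2:2]`: C6 carries the isopropoxy group through its oxygen and a hydrogen, C2 is the methylene end, and C2 and C6 are joined by a double bond. C8-S1 drops to a single bond, and C2-C6 drops to a single bond. The product `CC(C)O[C@H:6]1[O:5][S:1][C@H:8](C(C)C)[CH2:2]1` holds a ring of five atoms, running C6, O5, S1, C8, C2 and back to C6. C6 keeps the isopropoxy group, C8 keeps the isopropyl group, and C2 stands between them as a methylene group. The sulfur atom S1 stays in the ring, bonded to both O5 and C8. The path followed here is the exo one, the reference group being the isopropoxy group on C6, and the reacting atoms form a ring of five atoms at the transition state.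

Heights and bond orders need their terms before the path can be followed. What follows is electronic energy at B3LYP-D3(BJ)/def2-SVP in the gas phase wherever nothing else is named, with each barrier counted from the complex of the two partners. The bond orders are of Wiberg's kind, in the IAO basis and the charges are IAO charges.

Where does the transition state lie? The transition state lies at 35% of the stretch of the path in which the bonds change, and judged by how far the bond changes have come, the transition state is early. At the transition state, the atoms to watch are C8 and C2, and O5 and C6: at 35% of the stretch of the path in which the bonds change the electronic energy at B3LYP-D3(BJ)/def2-SVP in the gas phase is 11.9 kcal/mol above the complex of the two partners, with C8-C2 at 2.15 Å (bond order 0.41), O5-C6 at 2.46 Å (0.18). In the calculation, this step has an 11.9 kcal/mol barrier in electronic energy above the complex of the two partners at B3LYP-D3(BJ)/def2-SVP in the gas phase. Beside it stands a 19.8 kcal/mol barrier in electronic energy above the complex of the two partners at ωB97M-V/def2-TZVP//B3LYP-D3(BJ)/def2-SVP in the gas phase.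

Which of the two new bonds has come further at the transition state? C8-C2 is further along than O5-C6 at the transition state.

Do C8-C2 and O5-C6 change together or one after the other? Along the path C8-C2 changes before O5-C6. C8-C2 reaches half of its change at 40% of the stretch of the path in which the bonds change, and O5-C6 reaches half of its change at 66% of that stretch.

Then the same four atoms come into view, C8, C2, O5 and C6: at 76% of the stretch of the path in which the bonds change the electronic energy at B3LYP-D3(BJ)/def2-SVP in the gas phase is 11.9 kcal/mol below the complex of the two partners, with C8-C2 at 1.58 Å (bond order 0.95), O5-C6 at 1.97 Å (0.59). At 76% of that stretch the path is not yet at its end: the energy there lies 28.8 kcal/mol above the minimum at the product end of the path. The calculation gives a reaction energy in electronic energy between the minima at the two ends of the path at B3LYP-D3(BJ)/def2-SVP in the gas phase that comes to -40.7 kcal/mol. The def2-SVP basis is too small for the bonds of oxidised sulfur. With the geometries unchanged, a better level, ωB97M-V/def2-TZVP, gives this step a reaction energy of -34.5 kcal/mol.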